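Which bonds change, and between which atoms, in the reaction `O=[C:7]=[CH:2]Cl.C[C:9]1=[CH:4]C1>>C[C@@:9]12C[C@@H:4]1[C:7](=O)[C@H:2]2Cl`? As drawn, from left to right, this step is a [2+2] cycloaddition of a ketene with an alkene to a cyclobutanone.

Start with the groups on the reacting carbons. The ketene is `O=[C:7]=[CH:2]Cl`, chloroketene. Its oxygen is doubly bonded to C7, and C7 is doubly bonded to C2, which gives C7 two double bonds and no hydrogen. C2 carries one chlorine and one hydrogen. The alkene is `C[C:9]1=[CH:4]C1`, a methylcyclopropene. Its three-membered ring consists of C9, C4 and one methylene carbon, and the double bond C4-C9 lies inside that ring. C9 carries the methyl group and C4 carries one hydrogen, while the ring methylene group is bonded to both. The two ends of each double bond therefore differ: oxygen on C7 and chlorine on C2 in the ketene, methyl on C9 and hydrogen on C4 in the alkene.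

Each molecule brings one double bond to the reaction: C2-C7 from the ketene and C4-C9 from the alkene. Two bonds form. C2-C9 joins the chlorine-bearing carbon to the methyl-bearing carbon, and C7-C4 joins the carbon that holds the oxygen to the ring carbon that holds the hydrogen. C2-C7 drops to a single bond, and C4-C9 drops to a single bond. Every atom of both molecules remains in the product.

The product, `C[C@@:9]12C[C@@H:4]1[C:7](=O)[C@H:2]2Cl`, has a new four-membered ring of C2, C7, C4 and C9, which shares the bond between C4 and C9 with the three-membered ring. C7 is now a ring ketone carbon, and C2, C4 and C9 are stereocentres as drawn.

B3LYP-D3(BJ)/def2-SVP, gas phase, for energies, geometries and harmonic frequencies alike; in this class two molecules meet at the saddle point, and both barriers count from the separated molecules. Zero-point energy is what a molecule's vibrations keep at absolute zero; a barrier takes in its change from starting point to saddle point. This reaction's barrier: 5.7 kcal/mol in electronic energy, 7.0 kcal/mol with zero-point energy; the correction is +1.3 kcal/mol. 86 reactions counted for the class: a median correction of +1.4 kcal/mol, four in five between +0.9 kcal/mol and +1.9 kcal/mol. Among these reactions a correction of +1.4 kcal/mol brought the electronic barrier to the one with zero-point energy, within a margin of 0.5 kcal/mol, in at least four cases in five. Here: 7.1 kcal/mol by the sum, 7.0 kcal/mol by the calculation: 0.1 kcal/mol apart, inside the margin.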